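Which frontier orbitals face each other in `CC(C)C[C:8]#[CH:6].C[S:9][OH:4]>>CC(C)C[C:8](=[CH2:6])[S@@:9](C)=[O:4]`? Here partner A is `[CH:6]#[C:8]CC(C)C`, which bears C6 and C8, and partner B is `C[S:9][OH:4]`, which bears H4, O4 and S9. Unless the sentence names something else, read every energy as electronic energy at ωB97M-V/def2-TZVP on geometries from B3LYP-D3(BJ)/def2-SVP in the gas phase and every barrier as measured from the separated molecules. Partner A brings the HOMO of partner A at -7.3 eV at B3LYP-D3(BJ)/def2-SVP and the LUMO of partner A at 1.0 eV at B3LYP-D3(BJ)/def2-SVP. Partner B brings the HOMO of partner B at -6.1 eV at B3LYP-D3(BJ)/def2-SVP and the LUMO of partner B at -0.1 eV at B3LYP-D3(BJ)/def2-SVP.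

Which pairing of an occupied orbital with an empty one lies closer? The gap from the HOMO of partner A to the LUMO of partner B at B3LYP-D3(BJ)/def2-SVP, 7.2 eV, and the gap from the HOMO of partner B to the LUMO of partner A at B3LYP-D3(BJ)/def2-SVP, 7.1 eV, are about the same.

The step drawn here, read from left to right, is a syn addition of a sulfenic acid to an alkyne over five centres, giving the vinyl sulfoxide.

What must change in the drawn structures? C6 is the terminal alkyne carbon and bears one hydrogen already, while C8, the inner alkyne carbon, bears the isobutyl chain. S9 carries a methyl group and O4, and O4 carries H4. H4 moves from oxygen to carbon, so O4-H4 breaks and C6-H4 forms. C8-S9 forms as well, joining the sulfur to the inner alkyne carbon. The drawing counts two bonds that form and one that breaks, and it turns the triple bond between C6 and C8 into a double bond and the single bond between O4 and S9 into a double bond.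

How long are the three reacting bonds at the saddle point? The optimised structure has C6-H4 at 1.44 Å and C8-S9 at 2.39 Å and O4-H4 at 1.17 Å at the transition state.

The charges are IAO charges and the bond orders are of Wiberg's kind, in the IAO basis, at B3LYP-D3(BJ)/def2-SVP. How far has each bond travelled by then? C6-H4 has covered 39% of the way to its product bond order at the transition state, and C8-S9 has covered 44% of the way to its product bond order. For the bond that breaks, O4-H4 has covered 40% of the way to its product bond order.

What about the two bonds to the moving hydrogen? At the transition state, O4-H4 and C6-H4 are about equally far along, and along the path O4-H4 and C6-H4 change together. The saddle point has a single imaginary frequency of 957i cm-1, and of the stretching of the three forming and breaking bonds in the imaginary mode, C6-H4 makes up 53%. For the oxygen end of that motion, of the stretching of the three forming and breaking bonds in the imaginary mode, O4-H4 makes up 46%.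

Where does this place the saddle point between reactant and product? This is a central transition state, and the path runs in one stage.

Which partner gives electrons on the way there? Partner B has given up 0.14 e of charge at the transition state, and partner A has taken up 0.14 e of charge at the transition state. At the atom level, S9 starts with a charge of 0.32 e on S9 at the reactant end of the path and then carries a charge of 0.61 e on S9 at the transition state.

How high is the climb to this structure? The calculation gives a barrier of 13.4 kcal/mol in electronic energy above the separated molecules at ωB97M-V/def2-TZVP//B3LYP-D3(BJ)/def2-SVP in the gas phase.

What does it cost to bend each partner into shape, and what comes back once they interact? The 18.9 kcal/mol of electronic energy to distort partner A, the 20.0 kcal/mol of electronic energy to distort partner B and the electronic interaction energy of -31.4 kcal/mol between them add up to the barrier of 7.5 kcal/mol in electronic energy above the separated molecules at B3LYP-D3(BJ)/def2-SVP in the gas phase.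

Where does the step end? The vinyl sulfoxide `C=C(CC(C)C)[S@@](C)=O` closes it with a -30.3 kcal/mol reaction energy in electronic energy between the separate, relaxed molecules of the two sides at ωB97M-V/def2-TZVP//B3LYP-D3(BJ)/def2-SVP in the gas phase.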